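In `CC(=O)c1ccc([C@@H:5]2[CH2:7][C:2](=O)[O:6]2)cc1>>CC(=O)c1ccc([CH:5]=[O:6])cc1.O=[C:2]=[CH2:7]`, C5 bears a hydrogen and a benzene ring that carries an acetyl group para to C5; C7 is a methylene carbon; C2 is a carbonyl carbon; and O6 is the ring oxygen between C2 and C5. The step drawn here, read from left to right, is a [2+2] cycloreversion of a beta-lactone to a ketene and a carbonyl compound. The left side holds a single molecule, `CC(=O)c1ccc([C@@H:5]2[CH2:7][C:2](=O)[O:6]2)cc1`, whose four-membered lactone ring consists of three carbons and one oxygen. C5 is the stereocentre of this molecule. The right side holds two molecules. One is the aromatic aldehyde `CC(=O)c1ccc([CH:5]=[O:6])cc1`, with a formyl group and an acetyl group para to each other on the benzene ring. The other is the ketene `[CH2:7]=[C:2]=O`. Two ring bonds are gone on the product side: C7-C5 breaks, and O6-C2 breaks. The remaining two ring bonds change as well. C5-O6 rises to a double bond, which makes C5 the formyl carbon and O6 the formyl oxygen. C7-C2 rises to a double bond, which makes C2 the central ketene carbon, still bearing its carbonyl oxygen, and C7 the methylene end. The aldehyde has no stereocentre. Both levels are run on one set of geometries, from B3LYP-D3(BJ)/def2-SVP; reaction energies are differences between the separate, relaxed molecules of the two sides; the comparison is of electronic energies in the gas phase. This step's reaction energy reads 27.4 kcal/mol at M06-2X/def2-TZVP and 28.7 kcal/mol at ωB97M-V/def2-TZVP; the shift is +1.3 kcal/mol. Over 167 counted steps of this class, the median shift is +1.6 kcal/mol and eight of ten fall between +1.0 kcal/mol and +2.1 kcal/mol; this step, one of those counted, lies inside that span. For a further step of this class, add 1.6 kcal/mol to the value at M06-2X/def2-TZVP, and the result estimates that step's reaction energy at ωB97M-V/def2-TZVP, with a margin of 0.6 kcal/mol, that span's farthest reach from its median; that margin is on the change of level alone. Worked on this step, 27.4 kcal/mol plus 1.6 kcal/mol makes 29.0 kcal/mol, against 28.7 kcal/mol at ωB97M-V/def2-TZVP; the two values lie 0.3 kcal/mol apart, inside the margin.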